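How high is the barrier in `C[N:7]=[CH2:4].C[CH:2](C)[CH:3]([OH:1])[NH2:10]>>[O:1]=[CH:3][NH2:10].C[NH:7][CH2:4][CH:2](C)C`, and what does its transition state look like?

On seeing these structures the forecaster thought of a cyclic group transfer. That picture would send C2 over to C4 and H1 across to N7 in one motion.

Let me set out the drawing before we follow that thought further. Partner A is `C[CH:2](C)[CH:3]([NH2:10])[OH:1]`, which bears O1, C2, C3, H1 and N10, and partner B is `[CH2:4]=[N:7]C`, which bears C4 and N7. Two bonds form, C2-C4 and H1-N7, and two break, C3-C2 and O1-H1. C3-O1 rises to a double bond and C4-N7 drops to a single bond. At the transition state six of the named atoms form a ring.

Now back to the forecaster. The forecaster reasoned that a carbon would be much harder to pass through such a ring than a hydrogen. It argued that a secondary alkyl carbon would be a poor bridging atom. It assumed that the amino group on C3 and the methyl group on N7 would help, and it reasoned that neither would remove the cost of cleaving a carbon-carbon bond. The forecaster concluded that this cost would make up the barrier. It expected the easy proton transfer to be well along at the transition state, with H1 still shared between O1 and N7. It expected the difficult C2-C4 bond to be still long there, with C3-C2 stretched to match. The forecaster judged that the heavy atoms should be partway through their change and that the proton should be somewhat ahead. It concluded that the transition state should be central.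

Now the calculation, starting from the geometry. The reactant end of the path has C3-C2 at 1.55 Å at the reactant end of the path and O1-H1 at 0.99 Å. The saddle point carries a single imaginary frequency of 494i cm-1. Take the new carbon-carbon contact, where the optimised structure has C2-C4 at 2.57 Å at the transition state. The forecast of 2.20 Å for C2-C4 was 0.37 Å too short. The same pair of atoms finishes the path with C2-C4 at 1.54 Å at the product end of the path. The proton on its way across gives H1-N7 at 1.09 Å at the transition state. The forecast of 1.30 Å for H1-N7 was 0.21 Å too long. The path finishes with H1-N7 at 1.02 Å at the product end of the path. For the two bonds that break, the saddle point shows C3-C2 at 2.24 Å at the transition state and O1-H1 at 1.49 Å.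

How far has each bond come, then? Bond orders are Wiberg bond orders in the IAO basis and charges are IAO charges, at B3LYP-D3(BJ)/def2-SVP. The bond order of C2-C4 at the transition state, 0.24, is smaller than that of H1-N7, 0.67, and the bond order of C3-C2 at the transition state, 0.42, is larger than that of O1-H1, 0.21. Turning to progress, C2-C4 has made 25% of its change in bond order at the transition state, and H1-N7 has made 73% of its change in bond order. For the bonds that break, C3-C2 has made 56% of its change in bond order, and O1-H1 has made 76% of its change in bond order. The four forming and breaking bonds have made 57% of their change in bond order on average, with a synchronicity of 0.80 at the transition state. The blind forecast that the transition state would be central holds: the saddle point is central.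

What of the motion along the path? The path runs in one stage, and along the path O1-H1 and H1-N7 change together. Along the path O1-H1 changes before C2-C4. The motion at the saddle point itself is the next thing to look at. O1-H1 makes up 50% of the stretching of the four forming and breaking bonds in the imaginary mode, and C3-C2 makes up 25% of the stretching of the four forming and breaking bonds in the imaginary mode. C2-C4 makes up 17% of the stretching of the four forming and breaking bonds in the imaginary mode, and H1-N7 makes up 9% of the stretching of the four forming and breaking bonds in the imaginary mode.

That leaves the energy, which is where your question began. Energies are given in electronic energy at ωB97M-V/def2-TZVP//B3LYP-D3(BJ)/def2-SVP in the gas phase, unless something else is named, and a barrier is counted from the complex of the two partners. The frontier orbitals of the two partners offer a reading of their own. The gap from the HOMO of partner A to the LUMO of partner B at B3LYP-D3(BJ)/def2-SVP, 6.5 eV, is smaller than the gap from the HOMO of partner B to the LUMO of partner A at B3LYP-D3(BJ)/def2-SVP, 8.1 eV. What does it cost to bring the partners into the shapes they have at the saddle point? The electronic distortion energy of partner A at B3LYP-D3(BJ)/def2-SVP in the gas phase, 119.6 kcal/mol, is larger than that of partner B, 4.2 kcal/mol. Once distorted, the partners meet with an electronic interaction energy of -72.1 kcal/mol between the two distorted partners at the transition state at B3LYP-D3(BJ)/def2-SVP in the gas phase. The step as a whole has a reaction energy in electronic energy between the minima at the two ends of the path at ωB97M-V/def2-TZVP//B3LYP-D3(BJ)/def2-SVP in the gas phase that comes to -19.9 kcal/mol.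

And the climb itself? With the saddle point and the minima on both sides kept as optimised at B3LYP-D3(BJ)/def2-SVP, the barrier in electronic energy above the complex of the two partners in the gas phase comes to 64.1 kcal/mol at B3LYP-D3(BJ)/def2-SVP, 72.3 kcal/mol at M06-2X/def2-TZVP and 73.0 kcal/mol at ωB97M-V/def2-TZVP. The blind forecast of 45.0 kcal/mol for the barrier in electronic energy above the complex of the two partners at ωB97M-V/def2-TZVP//B3LYP-D3(BJ)/def2-SVP in the gas phase was 28.0 kcal/mol too low.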